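`C[CH:3]=[N+:8]=[N-:9].c1coc([C:4]#[CH:1])n1>>C[C@H:3]1[N:8]=[N:9][C:4](c2ncco2)=[CH:1]1`

`C[CH:3]=[N+:8]=[N-:9].FC(F)[C:4]#[CH:1]>>C[C@@H:3]1[N:8]=[N:9][C:4](C(F)F)=[CH:1]1`

Read from left to right, both reactions drawn here are of one class: each is a 1,3-dipolar cycloaddition of a diazo compound to an alkyne.

Both reactions start from the same diazo compound, diazoethane, whose chain runs from C3, the carbon bearing a methyl group, through N8 to the terminal nitrogen N9, with a formal positive charge on N8 and a formal negative charge on N9. Its partner in each case is a terminal alkyne, in which the hydrogen-bearing carbon C1 is triply bonded to C4. In the oxazol-2-yl member and the difluoromethyl member alike, two bonds form, C3-C1 and N9-C4, and no bond breaks outright in the drawing. C3-N8 drops to a single bond, and C1-C4 drops to a double bond. The one group that is changed stands directly on C4, an atom that gains a bond. In the oxazol-2-yl member it is a five-membered oxazole ring, joined to C4 through the ring carbon between its oxygen and its nitrogen; in the difluoromethyl member it is a single carbon bearing two fluorines and one hydrogen. Each product is a neutral five-membered ring in the order C3, N8, N9, C4, C1, with N8 and N9 doubly bonded, a methyl group and a hydrogen on C3, and the changed group on C4.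

No lower barrier is named where the two lie within 1.0 kcal/mol; both kinds of energy rest on the geometries computed at B3LYP-D3(BJ)/def2-SVP, and the harmonic frequencies are computed there too; both members' barriers are counted from the separated molecules; the level B3LYP-D3(BJ)/def2-SVP and the gas phase apply to every barrier here; a free energy here means 298.15 K and an ideal gas at 1 atm for every molecule; at the saddle point the two molecules move as one: of two molecules' translation and rotation only one molecule's is left, and the free energy counts that loss where the electronic energy does not. For the oxazol-2-yl member the barrier in electronic energy is 8.3 kcal/mol, for the difluoromethyl member it is 7.2 kcal/mol: the difluoromethyl member has the lower barrier, by 1.1 kcal/mol. The barriers in free energy are 21.2 kcal/mol for the oxazol-2-yl member and 20.5 kcal/mol for the difluoromethyl member: the two lie 0.7 kcal/mol apart, too close to call. The barriers move by +12.9 kcal/mol for the oxazol-2-yl member and by +13.3 kcal/mol for the difluoromethyl member between electronic energy and free energy; the gap between the two, counted as the difluoromethyl member's barrier less the oxazol-2-yl member's, changes from -1.1 kcal/mol to -0.7 kcal/mol, by 0.4 kcal/mol. Over 327 counted pairs, made of 313 reactions of this class, the same change of the kind of energy moves a barrier by 12.8 kcal/mol in the median and a pair's gap by 0.6 kcal/mol, sizes without sign; eight of ten gaps move by 1.1 kcal/mol or less; where the gap is called in electronic energy, in 226 pairs, the order holds in free energy in 196, turns in none and is too close to call in 30; this pair is among those counted. For a further pair of this class, the gap in electronic energy carries over to free energy as it is, within 1.1 kcal/mol in eight cases of ten; against a gap's 0.6 kcal/mol, a barrier's own median move is 12.8 kcal/mol: twice as much or more; none of these numbers says how accurate the harmonic treatment is. Here the gap moves by 0.4 kcal/mol, which is within the allowance of 1.1 kcal/mol; the order of the two is called in electronic energy and too close to call in free energy.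

How often such an estimate holds was counted on some computed cases of the class; for further cases it may hold less often.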